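`C/[N+:6]([O-:4])=[CH:5]/c1ccccc1Cl.C[C:7]#[CH:9]>>C[N:6]1[O:4][CH:9]=[C:7](C)[C@H:5]1c1ccccc1Cl`

`C/[N+:6]([O-:4])=[CH:5]/C1CC1.C[C:7]#[CH:9]>>C[N:6]1[O:4][CH:9]=[C:7](C)[C@@H:5]1C1CC1`

Read from left to right, both reactions drawn here are of one class: each is a 1,3-dipolar cycloaddition of a nitrone to an alkyne.

Both reactions use the same alkyne, propyne, and the same core of the nitrone. In propyne, C7 carries the methyl group and C9 is the terminal carbon with its hydrogen, joined to C7 by the triple bond. In the nitrone, N6 carries a methyl group and a positive charge, O4 carries the negative charge, and C5 is double-bonded to N6 and holds one hydrogen. Two bonds form in each reaction: C5-C7 and O4-C9. No bond is drawn as breaking. C5-N6 drops to a single bond, and C7-C9 is double in the product where it was triple in the alkyne. The one group that is changed sits directly on C5, an atom that gains a new bond. In the 2-chlorophenyl member it is a benzene ring with chlorine on the ring carbon next to the point of attachment; in the cyclopropyl member it is a three-membered carbon ring. Each product is a five-membered ring of N6, O4, C9, C7 and C5, with a methyl group on N6, a methyl group on C7, and the changed group on C5.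

Either member's barrier starts from the separated molecules; no structure is optimised anew for either level: the geometries are those of B3LYP-D3(BJ)/def2-SVP; electronic energy and the gas phase hold for every barrier here; gaps of 1.0 kcal/mol or less are left uncalled.

At B3LYP/def2-SVP the barrier is 21.7 kcal/mol for the 2-chlorophenyl member and 19.7 kcal/mol for the cyclopropyl member; between the two lies a gap of 2.0 kcal/mol, the cyclopropyl member being the lower.

At B3LYP-D3(BJ)/def2-SVP one finds a barrier of 12.6 kcal/mol for the 2-chlorophenyl member and of 12.1 kcal/mol for the cyclopropyl member, a gap of 0.5 kcal/mol: too close to call.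

With the change of level the 2-chlorophenyl member's barrier moves by -9.1 kcal/mol and the cyclopropyl member's by -7.6 kcal/mol; the gap between the two, counted as the cyclopropyl member's barrier less the 2-chlorophenyl member's, changes from -2.0 kcal/mol to -0.5 kcal/mol, by 1.5 kcal/mol.

Across 266 counted pairs of 274 reactions in this class, a barrier's move has a median size of 7.4 kcal/mol, a gap's move one of 0.6 kcal/mol, and eight of ten gaps move by no more than 1.1 kcal/mol; of the 181 pairs whose gap is called at B3LYP/def2-SVP, the order is kept at B3LYP-D3(BJ)/def2-SVP by 157, turned round by 2 and too close to call for 22; this pair is one of those counted.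

Where a further pair of the class comes in, the gap at B3LYP/def2-SVP stands for the gap at B3LYP-D3(BJ)/def2-SVP, give or take 1.1 kcal/mol in eight cases of ten; the barriers themselves move at least twice as far: 7.4 kcal/mol in the median against 0.6 kcal/mol; these numbers are on the change of level alone, not on how true either level is.

Worked on this pair: a move of 1.5 kcal/mol, beyond the 1.1 kcal/mol that eight of ten keep; and the order that is called at B3LYP/def2-SVP cannot be called at B3LYP-D3(BJ)/def2-SVP.

How often such an estimate holds was counted on some computed cases of the class; for further cases it may hold less often.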